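The question is how the step `Clc1cccc(/[CH:9]=[CH:5]/[CH2:1][N:7]=[N+:4]=[N-:3])c1>>Clc1cccc([C@H:9]([N:3]=[N+:4]=[N-:7])[CH:5]=[CH2:1])c1` runs from one end of its path to the other: which bonds change, where its transition state lies and in what order the bonds change.

Start with the left-hand structure. C1 is a methylene carbon that carries the azide group through N7 and is joined to C5. C5 and C9 share a double bond, and C9 carries a benzene ring with a chlorine atom in the meta position. The azide chain runs from N7 through the central N4, which bears the formal positive charge, to the terminal N3, which bears the formal negative charge. On the right-hand side the same atoms are connected differently. N3 is the nitrogen bonded to carbon, and that carbon is C9, a stereocentre that holds the ring, a hydrogen and C5. N7 has become the terminal nitrogen with the formal negative charge. C1 and C5 form a vinyl group at the end of the carbon chain. The ring and the chlorine atom take no part in the bond changes as drawn.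

So N3-C9 forms and N7-C1 breaks. C1-C5 rises to a double bond and C5-C9 drops to a single bond. The step drawn here, read from left to right, is a [3,3]-sigmatropic shift of an allylic azide (Winstein rearrangement).

The two bonds to follow along the path are N3-C9 and N7-C1. For the numbers, energies are given in electronic energy at B3LYP-D3(BJ)/def2-SVP in the gas phase, unless something else is named, and a barrier is counted from the minimum at the reactant end of the path. Charges are IAO charges and bond orders are Wiberg bond orders in the IAO basis.

Where does the transition state lie? The transition state comes at 51% of the stretch of the path in which the bonds change. The two forming and breaking bonds have made 54% of their change in bond order at the transition state, on average: by that measure (under 40% early, over 60% late) it is central; where it lies on the way, in per cent of the stretch, is another measure.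

Attention goes to N3 and C9 and to N7 and C1: 50% into the stretch of the path in which the bonds change, the electronic energy at B3LYP-D3(BJ)/def2-SVP in the gas phase stands at 25.5 kcal/mol above the minimum at the reactant end of the path; N3-C9 is 2.14 Å long (bond order 0.33), N7-C1 is 2.23 Å long (0.29). The climb comes out as a barrier of 25.5 kcal/mol in electronic energy above the minimum at the reactant end of the path at B3LYP-D3(BJ)/def2-SVP in the gas phase. Beside it stands a barrier of 28.1 kcal/mol in electronic energy above the minimum at the reactant end of the path at ωB97M-V/def2-TZVP//B3LYP-D3(BJ)/def2-SVP in the gas phase. The path runs in one stage.

Do N3-C9 and N7-C1 change together or one after the other? Along the path N3-C9 lags behind N7-C1. N7-C1 reaches half of its change at 35% of the stretch of the path in which the bonds change, and N3-C9 reaches half of its change at 62% of that stretch.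

Then the atoms to look at are N3 and C9 on one side and N7 and C1 on the other: 98% into the stretch of the path in which the bonds change, the electronic energy at B3LYP-D3(BJ)/def2-SVP in the gas phase stands at 12.5 kcal/mol above the minimum at the reactant end of the path; N3-C9 is 1.55 Å long (bond order 0.86), N7-C1 is 2.79 Å long (0.03). At 98% of that stretch the path is not yet at its end: the energy there lies 8.2 kcal/mol above the minimum at the product end of the path. The calculation gives a reaction energy in electronic energy between the minima at the two ends of the path at B3LYP-D3(BJ)/def2-SVP in the gas phase that comes to 4.3 kcal/mol.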